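`FC(F)/[C:5](=[CH:3]\CCC[CH:1]=[CH2:7])[CH:2]=[CH2:6]`

A: C5 carries the difluoromethyl group. C3 carries a chain of three methylene carbons that ends at C1, and C6 and C7 are methylene ends.

B: Show me the step as drawn.

A: `FC(F)/[C:5](=[CH:3]\CCC[CH:1]=[CH2:7])[CH:2]=[CH2:6]>>FC(F)[C:5]1=[CH:2][CH2:6][CH2:7][C@@H:1]2CCC[C@H:3]21`

B: What changes?

A: Two bonds form, C3-C1 and C6-C7. C5-C2 rises to a double bond, while C3-C5, C2-C6 and C1-C7 each drops to a single bond. The drawn product holds a six-membered ring fused to a five-membered ring.

A: The step drawn here, read from left to right, is an intramolecular Diels-Alder reaction.

B: What would one expect from these structures alone?

A: The forecaster reasoned that the difluoromethyl group and the plain terminal alkene would give no electronic help. It reasoned that the tether would have to carry the reaction, and that so short a tether would force the diene to twist. The forecaster expected the barrier of an unactivated reaction.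

B: And the two new bonds?

A: The forecaster expected C3-C1 to run ahead of C6-C7, since the tether should pull C1 close to C3 from the outset. C6-C7 should lag as the bond between two freely swinging ends. The forecaster expected both bonds to form in a single event with no intermediate. It expected a central transition state, given the size of the barrier and a strongly exothermic ring closure.

B: Then let us walk the path. What are the terms?

A: In the calculation, what follows is electronic energy at B3LYP-D3(BJ)/def2-SVP in the gas phase, with each barrier counted from the minimum at the reactant end of the path, wherever nothing else is named. By bond order is meant the Wiberg bond order in the IAO basis.

B: Which atoms do we watch?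

A: C1 against C3, and C6 against C7: at 2% of the stretch of the path in which the bonds change, the electronic energy at B3LYP-D3(BJ)/def2-SVP in the gas phase is 8.5 kcal/mol above the minimum at the reactant end of the path, with C3-C1 at 2.61 Å (bond order 0.06), C6-C7 at 2.75 Å (0.06).

B: Where does the transition state lie?

A: 44% of the stretch of the path in which the bonds change lies before the transition state.

B: And how far have the forming bonds come there?

A: The blind forecast that the transition state would be central does not hold: at the transition state the two forming bonds stand, on average, at 35% of their change in bond order; under 40% counts as early and over 60% as late, so it is early; the per cent of the stretch measures something else, the place on the way.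

B: How high is the saddle point?

A: The climb comes out as a barrier of 21.7 kcal/mol at ωB97M-V/def2-TZVP//B3LYP-D3(BJ)/def2-SVP in the gas phase, in electronic energy, above the minimum at the reactant end of the path. Beside it stands a barrier of 18.0 kcal/mol at B3LYP-D3(BJ)/def2-SVP in the gas phase, in electronic energy, above the minimum at the reactant end of the path. The blind forecast of 24.0 kcal/mol for the barrier in electronic energy above the minimum at the reactant end of the path at B3LYP-D3(BJ)/def2-SVP in the gas phase proved 6.0 kcal/mol too high.

B: Do the bonds change together or one after the other?

A: The blind forecast that C3-C1 would change before C6-C7 along the path does not hold: along the path C6-C7 and C3-C1 change together. The forecast that the path would run in one stage holds: along the path the bonds change in one stage.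

B: Where do C3-C1 and C6-C7 stand on the far side of the saddle point?

A: Take the same two bonds again: at 96% of the stretch of the path in which the bonds change, the electronic energy at B3LYP-D3(BJ)/def2-SVP in the gas phase is 22.7 kcal/mol below the minimum at the reactant end of the path, with C3-C1 at 1.67 Å (bond order 0.91), C6-C7 at 1.69 Å (0.95). From the point at 96% of that stretch the energy has 16.5 kcal/mol yet to fall to the minimum at the product end of the path. The calculation gives a reaction energy of -39.2 kcal/mol at B3LYP-D3(BJ)/def2-SVP in the gas phase, in electronic energy, between the minima at the two ends of the path.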